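`C=C/[CH:4]=[N+:3](/C)[O-:9].CCS(=O)(=O)[C:6]#[N:7]`

Which bonds have to be made and broken between C4, N3, O9, C6 and N7 in `C=C/[CH:4]=[N+:3](/C)[O-:9].CCS(=O)(=O)[C:6]#[N:7]>>C=C[C@H:4]1[N:3](C)[O:9][C:6](S(=O)(=O)CC)=[N:7]1`? As drawn, from left to right, this step is a 1,3-dipolar cycloaddition of a nitrone to a nitrile.

Two bonds have to be made: C4-N7 forms, and O9-C6 forms. No bond between these atoms has to be broken outright. C4-N3 drops to a single bond. N7-C6, a triple bond in the nitrile, stands as a double bond in the product. N3-O9 is drawn as a single bond on both sides.

What sits at the reacting atoms of the nitrone? C4 bears a vinyl group and one hydrogen, and its double bond runs to N3. N3 carries a methyl group and a positive formal charge. O9 is bonded to N3 alone and carries a negative formal charge. The carbon-carbon double bond of the vinyl group is drawn unchanged on both sides.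

And at those of the nitrile? C6 is joined to N7 by the triple bond and, on its other side, to the sulfur of an ethylsulfonyl group. That sulfur bears two oxygens and an ethyl chain. N7 is the terminal atom and bears nothing further. The molecule carries no formal charges.

Where do these atoms stand at the saddle point? In the calculation the reacting atoms form a ring of five atoms.

What is new in the product? A five-membered ring runs through C4, N3, O9, C6 and N7, closed by the two new bonds, and the formal charges are gone. C4 is now a stereocentre with its vinyl group and hydrogen, and N7 is its new neighbour. C6 keeps the ethylsulfonyl group and now bears O9.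

The geometries come from B3LYP-D3(BJ)/def2-SVP; the barriers, electronic energies in the gas phase, count from the separated molecules. The barrier of this step: 10.8 kcal/mol at B3LYP/def2-SVP; 3.1 kcal/mol at B3LYP-D3(BJ)/def2-SVP; the move, -7.7 kcal/mol. In its class, 49 steps computed alike, the same change comes to -6.4 kcal/mol in the median and to between -7.1 kcal/mol and -5.6 kcal/mol in eight of ten: this step lies under the lower end of that span. Add the class's median to a barrier at B3LYP/def2-SVP: in eight of ten or more of these steps the sum lay within 0.8 kcal/mol of the barrier at B3LYP-D3(BJ)/def2-SVP; on a next step of the class allow for as much. This step's own sum, 4.4 kcal/mol, misses its barrier at B3LYP-D3(BJ)/def2-SVP by 1.3 kcal/mol: more than the allowance; taken as it is, the barrier at B3LYP/def2-SVP misses that at B3LYP-D3(BJ)/def2-SVP by 7.7 kcal/mol; this step is itself among the 49 steps counted.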